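Read `[H]/N=[CH:5]/[CH2:7][C:4](C)(C)[CH:9]=O` as drawn. A quaternary carbon, C4, carries two methyl groups and two arms. One arm is an aldehyde, whose carbon is C9. The other arm is a methylene, C7, bonded to the carbon of an aldimine, C5. The two polar groups therefore sit across C4 from each other.

Two rival channels use these groups in different ways. Channel 1 is `[H]/N=[CH:5]/[CH2:7][C:4](C)(C)[CH:9]=O>>C[C:4](C)=[CH2:7].[H]/N=[CH:5]/[CH:9]=O`. Here C4-C9 breaks, C7-C5 breaks, and C9-C5 forms. The products are the alkene `[CH2:7]=[C:4](C)C` and the imino-aldehyde `[H]/N=[CH:5]/[CH:9]=O`. The reacting atoms C5, C7, C4 and C9 make a ring of four at the transition state.

Channel 2 is `CC(C)(C/[CH:5]=[N:8]/[H])[CH:9]=[O:6]>>CC(C)(C[C:5]#[N:8])[CH2:9][OH:6]`, and it leaves the carbon skeleton alone. Two hydrogens change hands: C5-H5 breaks and C9-H5 forms, N8-H8 breaks and O6-H8 forms. The imine arm becomes a nitrile, the aldehyde becomes an alcohol, and the single product is `CC(C)(CO)CC#N`. The reacting atoms make a ring of six.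

The forecaster reasoned that the four-membered ring breaks two strong carbon-carbon bonds and makes only one. It thought that neither polar group could help such a ring, and that the alkene would pay back its stability only late. The methyl groups on the quaternary carbon were expected to help only slightly. For the hydrogen transfer the forecaster argued that the polarity should suit the move, with nitrogen giving a proton to oxygen and carbon giving a hydride-like hydrogen to the carbonyl carbon. It reasoned that the two methyl groups would press the arms toward each other. The forecaster expected that the hydrogen-transfer channel would have the lower barrier, and that the gap would be wide.

Now the saddle points. For what follows, bond orders are Wiberg bond orders in the IAO basis, at B3LYP-D3(BJ)/def2-SVP on the data set's geometries. In the four-membered ring, C7-C5 stands at 69% of its change in bond order at the transition state of channel 1, C9-C5 stands at 57% of its change in bond order, and C4-C9 stands at 35% of its change in bond order. On the aldehyde side of that ring: at the transition state of channel 1, C9-C5 is further along than C4-C9. Over the whole ring, the three forming and breaking bonds have made 54% of their change in bond order on average at the transition state of channel 1.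

In the six-membered ring the two hydrogens can be read apart. For the hydrogen between the carbons, C5-H5 stands at 55% of its change in bond order at the transition state of channel 2, and C9-H5 stands at 51% of its change in bond order. For the hydrogen between nitrogen and oxygen, N8-H8 stands at 34% of its change in bond order, and O6-H8 stands at 33% of its change in bond order. Setting the two hydrogens side by side: C9-H5 is further along than O6-H8 at the transition state of channel 2. Over this ring, the four forming and breaking bonds have made 43% of their change in bond order on average at the transition state of channel 2.

On where the saddle points stand between their two sides: the transition state is central in both channels. On how evenly the bonds change: the synchronicity at the transition state of channel 1, 0.83, and that at the transition state of channel 2, 0.85, are about the same.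

Next the energies, with the convention stated once: what follows is electronic energy at B3LYP-D3/TZVP in the gas phase wherever nothing else is named, with each barrier counted from the reactant as the data set optimised it on its own. The energies are the RGD1 data set's own, at B3LYP-D3/TZVP; the set assigned each saddle point to its reaction with a trained classifier and reports no path followed from any of them at a DFT level; bond orders and charges are ours, at B3LYP-D3(BJ)/def2-SVP on the data set's geometries. On the two product sides the calculation gives this comparison: the reaction energy in electronic energy at B3LYP-D3/TZVP in the gas phase (between the molecules of the two sides, each as the data set optimised it on its own) on channel 2, -9.9 kcal/mol, is lower than that on channel 1, 22.7 kcal/mol.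

On the barriers: the blind forecast that channel 2 would have the lower barrier holds: the barrier in electronic energy at B3LYP-D3/TZVP in the gas phase (above the reactant as the data set optimised it on its own) on channel 2, 64.9 kcal/mol, is lower than that on channel 1, 81.5 kcal/mol. The calculation finds that the barrier in electronic energy at B3LYP-D3/TZVP in the gas phase (above the reactant as the data set optimised it on its own) of channel 2 lies 16.6 kcal/mol below that of channel 1. On the size of that gap: the blind forecast of 30.0 kcal/mol for the gap by which channel 2 would lie below the other, both barriers taken in electronic energy at B3LYP-D3/TZVP in the gas phase (above the reactant as the data set optimised it on its own), came out 13.4 kcal/mol too large. As the verdict of the calculation, channel 2 is favoured over channel 1, of the channels that the data set holds from this reactant.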